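Bonds to make and break in `COC[NH2+:8][BH3-:4].Clc1ccc([N:3]=[CH2:6])cc1>>COC[NH:8][BH2:4].Clc1ccc([NH:3][CH3:6])cc1`: H8-N3 and H4-C6 form, H8-N8 and B4-H4 break. The step drawn here, read from left to right, is a transfer of two hydrogens from an amine borane to an imine. Reading the drawing: H8 starts on N8, which carries the formal positive charge, and H4 starts on B4, which carries the formal negative charge. Both charges are gone on the right-hand side. H8 ends on N3 and the former H4 on C6, and C6-N3 drops to a single bond. The chlorinated aryl ring stays as drawn.

Two molecules go in and two come out, so the zero of the count is a real question. How high is the saddle point of this transfer? Does one saddle point carry one number or several? Which number belongs to which kind of energy, and from which zero is it counted?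

Convention for these notes: unless something else is named, an energy here is an electronic energy at ωB97M-V/def2-TZVP on geometries from B3LYP-D3(BJ)/def2-SVP in the gas phase and a barrier is counted from the separated molecules. The plain reference value is a barrier that comes to 8.1 kcal/mol above the separated molecules, in electronic energy at ωB97M-V/def2-TZVP//B3LYP-D3(BJ)/def2-SVP in the gas phase.

Now up the ladder of energy kinds. The next rung is a barrier that comes to 7.7 kcal/mol above the separated molecules, in electronic energy with zero-point energy at ωB97M-V/def2-TZVP//B3LYP-D3(BJ)/def2-SVP in the gas phase. The activation quantity that comes next is the heat taken up at constant pressure on the way to the saddle point. For this saddle point the calculation has a barrier that comes to 6.7 kcal/mol above the separated molecules, in enthalpy at ωB97M-V/def2-TZVP//B3LYP-D3(BJ)/def2-SVP in the gas phase. Free energy opens with a barrier that comes to 21.0 kcal/mol above the separated molecules, in free energy (harmonic, 1 atm) at ωB97M-V/def2-TZVP//B3LYP-D3(BJ)/def2-SVP in the gas phase. Changing the treatment of the low modes brings a barrier that comes to 21.9 kcal/mol above the separated molecules, in free energy (low modes after Grimme, 1 atm) at ωB97M-V/def2-TZVP//B3LYP-D3(BJ)/def2-SVP in the gas phase. Changing the standard state of the harmonic value brings a barrier that comes to 19.1 kcal/mol above the separated molecules, in free energy (harmonic, 1 M) at ωB97M-V/def2-TZVP//B3LYP-D3(BJ)/def2-SVP in the gas phase. With both changes in place, the entry is a barrier that comes to 20.0 kcal/mol above the separated molecules, in free energy (low modes after Grimme, 1 M) at ωB97M-V/def2-TZVP//B3LYP-D3(BJ)/def2-SVP in the gas phase.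

All of that counts from the separated molecules. The other zero is the minimum at the reactant end of the path, where the two partners form a complex. From that minimum the electronic count is a barrier that comes to 19.1 kcal/mol above the complex of the two partners, in electronic energy at ωB97M-V/def2-TZVP//B3LYP-D3(BJ)/def2-SVP in the gas phase. Its free-energy counterpart is a barrier that comes to 18.8 kcal/mol above the complex of the two partners, in free energy (low modes after Grimme, 1 M) at ωB97M-V/def2-TZVP//B3LYP-D3(BJ)/def2-SVP in the gas phase.

And the gap between the two zeros themselves? Counted from the complex of the two partners the barrier in electronic energy at B3LYP-D3(BJ)/def2-SVP in the gas phase is 13.6 kcal/mol higher than counted from the separated molecules. The depth of the complex is no sharp number here: in a double-zeta basis close partners borrow each other's basis functions, and that lowers both the complex and the transition state by a few kcal/mol against the separated molecules.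

Where does the step lead? The path ends with a reaction energy of -28.0 kcal/mol between the minima at the two ends of the path, in electronic energy at ωB97M-V/def2-TZVP//B3LYP-D3(BJ)/def2-SVP in the gas phase. Its companion figure is a reaction energy of -28.2 kcal/mol between the minima at the two ends of the path, in electronic energy at B3LYP-D3(BJ)/def2-SVP in the gas phase.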